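Three bonds are at stake in `[CH2:8]=[O+:1][O-:7].CC1(C)CCC([OH:5])CC1>>CC1(C)CCC([O:5][CH2:8][O:1][OH:7])CC1`: C8-O5 and O7-H5 form, and O5-H5 breaks. As drawn, from left to right, this step is an addition of the O-H bond of a single water or alcohol molecule across a carbonyl oxide, computed in the gas phase. Partner A is `[CH2:8]=[O+:1][O-:7]`, which bears O1, O7 and C8, and partner B is `CC1(C)CCC([OH:5])CC1`, which bears H5 and O5.

Now read the drawing with me. What does partner A bring? It brings a chain of three heavy atoms, C8, O1 and O7, with a formal positive charge on O1 and a formal negative charge on O7, and C8 is a methylene end. C8-O1 drops to a single bond in the product. What does partner B bring? O5 carries H5 and sits on a carbon of a six-membered ring, and two methyl groups share the ring carbon opposite. In the product you read a new chain from the ring: O5, C8, O1, O7, H5.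

You now have questions to carry to the transition state. How long are the three bonds there? How far has each come? Do the two bonds to H5 move as a pair? Which partner gives electrons? And how high is the climb?

Take the geometry. The saddle point has 2.06 Å for C8-O5 and 1.59 Å for O7-H5 and 1.03 Å for O5-H5 at the transition state, with a single imaginary frequency of 264i cm-1. Compare the two ends of the path for H5: you have O5-H5 at 0.98 Å at the reactant end of the path, and you have O7-H5 at 0.98 Å at the product end of the path.

For the progress of each bond, note that the bond orders are of Wiberg's kind, in the IAO basis and the charges are IAO charges, at B3LYP-D3(BJ)/def2-SVP. How far has the new carbon-oxygen bond come? C8-O5 has covered 28% of the way to its product bond order at the transition state. And the pair at H5? O7-H5 has covered 14% of the way to its product bond order, and O5-H5 has covered 14% of the way to its product bond order. At the transition state, O7-H5 and O5-H5 are about equally far along, and along the path O7-H5 and O5-H5 change together. Along the path the bonds change in one stage. The three forming and breaking bonds have made 19% of their change in bond order on average at the transition state, and the transition state is early.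

Which partner gives electrons? Compare the two frontier pairings: the gap from the HOMO of partner A to the LUMO of partner B at B3LYP-D3(BJ)/def2-SVP, 7.9 eV, is larger than the gap from the HOMO of partner B to the LUMO of partner A at B3LYP-D3(BJ)/def2-SVP, 4.6 eV. You can follow the charge as well: partner B has given up 0.09 e of charge at the transition state, and partner A has taken up 0.09 e of charge at the transition state.

Now the climb. Unless the sentence names something else, read every energy as free energy (harmonic, 1 atm) at ωB97M-V/def2-TZVP on geometries from B3LYP-D3(BJ)/def2-SVP in the gas phase and every barrier as measured from the separated molecules. For this step the calculation gives a barrier of 4.0 kcal/mol at ωB97M-V/def2-TZVP//B3LYP-D3(BJ)/def2-SVP in the gas phase, in free energy (harmonic, 1 atm), above the separated molecules. Where does the step end? The computed step closes with a reaction energy of -40.6 kcal/mol at ωB97M-V/def2-TZVP//B3LYP-D3(BJ)/def2-SVP in the gas phase, in free energy (harmonic, 1 atm), between the separate, relaxed molecules of the two sides.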